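The ring in which the bonds change, in the reaction `Clc1ccc([CH:3]=[N+:6]=[N-:9])cc1.COC[C:7]#[CH:2]>>COC[C:7]1=[CH:2][N:9]=[N:6][C@H:3]1c1ccc(Cl)cc1`, is made up at the saddle point of five atoms: C3, N6 and N9 from one molecule, C7 and C2 from the other. The step drawn here, read from left to right, is a 1,3-dipolar cycloaddition of a diazo compound to an alkyne. In `[N-:9]=[N+:6]=[CH:3]c1ccc(Cl)cc1` the chain of three atoms runs from C3, which carries one hydrogen and the para-chlorophenyl ring, through N6, with a formal positive charge, to the terminal N9, with a formal negative charge. In `[CH:2]#[C:7]COC` C7 bears the methoxymethyl group, and C2 is the terminal alkyne carbon with its hydrogen. The two ends of the chain meet the two alkyne carbons: two bonds form, C3-C7 and N9-C2. C3-N6 drops to a single bond, and C7-C2, drawn triple in the alkyne, is drawn double in the product. C3 becomes a stereocentre, and the formal charges on N6 and N9 are gone.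

How high is the barrier to this ring closure, how much energy separates the two sides of the step, and how far do these numbers differ from level to level? The level is B3LYP-D3(BJ)/def2-SVP in the gas phase, the energies are given in electronic energy and a barrier is counted from the separated molecules, unless something else is named. The saddle point and the minima on both sides were optimised at B3LYP-D3(BJ)/def2-SVP, and each other level named here is a single point on those geometries.

The level of the geometry itself gives a barrier of 8.6 kcal/mol at B3LYP-D3(BJ)/def2-SVP in the gas phase, in electronic energy, above the separated molecules. For the two sides of the step it gives a reaction energy of -52.3 kcal/mol at B3LYP-D3(BJ)/def2-SVP in the gas phase, in electronic energy, between the separate, relaxed molecules of the two sides.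

The next level changes the basis set. This single point gives a barrier of 7.1 kcal/mol at B3LYP-D3(BJ)/6-31G(d)//B3LYP-D3(BJ)/def2-SVP in the gas phase, in electronic energy, above the separated molecules. Its energy for the two sides is a reaction energy of -56.1 kcal/mol at B3LYP-D3(BJ)/6-31G(d)//B3LYP-D3(BJ)/def2-SVP in the gas phase, in electronic energy, between the separate, relaxed molecules of the two sides. Set against B3LYP-D3(BJ)/def2-SVP, B3LYP-D3(BJ)/6-31G(d)//B3LYP-D3(BJ)/def2-SVP lowers the barrier, counted from the separated molecules, by 1.5 kcal/mol; both barriers are in electronic energy in the gas phase.

The last level changes the functional. On the same structures the calculation has a barrier of 11.7 kcal/mol at ωB97X-D/def2-SVP//B3LYP-D3(BJ)/def2-SVP in the gas phase, in electronic energy, above the separated molecules. For the two sides it has a reaction energy of -59.2 kcal/mol at ωB97X-D/def2-SVP//B3LYP-D3(BJ)/def2-SVP in the gas phase, in electronic energy, between the separate, relaxed molecules of the two sides. Set against B3LYP-D3(BJ)/def2-SVP, ωB97X-D/def2-SVP//B3LYP-D3(BJ)/def2-SVP raises the barrier, counted from the separated molecules, by 3.1 kcal/mol; both barriers are in electronic energy in the gas phase.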